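How do a ketene and an alkyne carrying a methoxymethyl group join into one ring, and how high is the climb on the way?

Let us begin with what is drawn: `O=[C:5]=[CH2:9].COC[C:1]#[CH:4]>>COC[C:1]1=[CH:4][CH2:9][C:5]1=O`. In `[CH2:9]=[C:5]=O`, C5 carries the oxygen and is doubly bonded to C9, a methylene carbon with two hydrogens. In `[CH:4]#[C:1]COC`, the triple bond joins C1 and C4. C1 bears the methoxymethyl group, while C4 is the terminal carbon with its one hydrogen. As drawn, from left to right, this step is a [2+2] cycloaddition of a ketene with an alkyne to a cyclobutenone. Two bonds form, C9-C4 and C5-C1. In the drawn product `COC[C:1]1=[CH:4][CH2:9][C:5]1=O`, C9-C5 drops to a single bond, and the link between C1 and C4 is drawn double.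

What might one conclude from these structures alone? The forecaster reasoned that C5 would be the electrophilic end of the ketene and C9 its nucleophilic end. It expected the alkyne to offer its pi electrons toward C5, and it expected the methoxymethyl group on C1 to do nothing to reverse that polarity. The C5-C1 contact should then develop ahead of the C9-C4 contact. The forecaster pictured one barrier and a path in two stages, with C9-C4 closing in the second stage. The forecaster judged the height of the barrier from the stiff triple bond and the poorly stabilised vinyl-type centre at C4. It judged the transition state central in overall progress.

Now we can follow the calculation, and two conventions come in here. Take the energies this way: unless something else is named, an energy here is an electronic energy at B3LYP-D3(BJ)/def2-SVP in the gas phase, and a barrier is counted from the complex of the two partners. For the bonds, bond orders are Wiberg bond orders in the IAO basis.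

Where does the transition state lie? The transition state comes at 42% of the stretch of the path in which the bonds change. The blind forecast that the transition state would be central holds: judged by how far the bond changes have come, the transition state is central.

Look at C9-C4 and C5-C1 at that point: 42% into the stretch of the path in which the bonds change, the electronic energy at B3LYP-D3(BJ)/def2-SVP in the gas phase stands at 27.1 kcal/mol above the complex of the two partners; C9-C4 is 2.50 Å long (bond order 0.30), C5-C1 is 1.70 Å long (0.62). For the climb, the calculation gives a 27.1 kcal/mol barrier in electronic energy above the complex of the two partners at B3LYP-D3(BJ)/def2-SVP in the gas phase. Beside it stands a 32.8 kcal/mol barrier in electronic energy above the complex of the two partners at ωB97M-V/def2-TZVP//B3LYP-D3(BJ)/def2-SVP in the gas phase. As for the height, the blind forecast of 27.0 kcal/mol for the barrier in electronic energy above the complex of the two partners at B3LYP-D3(BJ)/def2-SVP in the gas phase was 0.1 kcal/mol too low, which counts as a hit.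

Do C5-C1 and C9-C4 change together or one after the other? The blind forecast that C5-C1 would change before C9-C4 along the path holds: along the path C9-C4 lags behind C5-C1. In numbers, C5-C1 is half changed at 35% of the stretch of the path in which the bonds change, and C9-C4 is half changed at 55% of that stretch.

How many stages does the path have? The blind forecast that the path would run in two stages does not hold: the path has a single stage.

Next, take C9-C4 and C5-C1 once more: 76% into the stretch of the path in which the bonds change, the electronic energy at B3LYP-D3(BJ)/def2-SVP in the gas phase stands at 9.8 kcal/mol above the complex of the two partners; C9-C4 is 2.04 Å long (bond order 0.79), C5-C1 is 1.52 Å long (0.92). The point at 76% of that stretch is not the path's end: its energy stands 48.0 kcal/mol above the minimum at the product end of the path. The whole step has a reaction energy of -38.2 kcal/mol in electronic energy between the minima at the two ends of the path at B3LYP-D3(BJ)/def2-SVP in the gas phase.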